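Start with the groups in `C[C:2]#[N+:7][C-:8](C1CCCC1)[CH:5]=[CH2:4]>>C[C:2]1=[N:7][C:8](C2CCCC2)=[CH:5][CH2:4]1`. On the left, C2 carries a methyl group and is triple-bonded to N7. C8, the neighbour of N7 on its other side, carries a cyclopentyl group and a vinyl group, with C5 as the inner vinyl carbon and C4 as the methylene end. The formal charges as drawn are plus on N7 and minus on C8.

As drawn, from left to right, this step is a 1,5-electrocyclisation of a C-vinyl nitrile ylide.

One molecule goes in, and the two ends of its chain are C2 and C4. C2-C4 forms, which joins the methylene end to the carbon bearing the methyl group. C5-C4 drops to a single bond, and C8-C5 rises to a double bond. The triple bond at N7 is drawn as a double bond on the right. The product is neutral and has a new five-membered ring containing nitrogen, in which C4 is a methylene group bonded to C2 and C5 bears one hydrogen.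

One level throughout, B3LYP-D3(BJ)/def2-SVP, gas phase, geometries and harmonic frequencies included; in this class one molecule passes through the saddle point; each barrier is taken from the reactant at its lowest located minimum. Vibrations keep half a quantum each even at absolute zero: the zero-point energy; its change on the way to the saddle point goes into the barrier. A correction of -0.4 kcal/mol leads from this step's barrier of 11.5 kcal/mol in electronic energy to 11.1 kcal/mol with zero-point energy. 73 steps of the class are counted: their median correction is -0.5 kcal/mol, and four of five run from -0.6 kcal/mol to -0.3 kcal/mol; this step's correction lies inside that range. For a further step of the class: its electronic barrier less 0.5 kcal/mol, margin 0.2 kcal/mol: enough in at least four of five counted steps. Checked on this step itself: 11.0 kcal/mol from the rule, 11.1 kcal/mol from the calculation, a distance of 0.1 kcal/mol, inside the margin.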